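The question is how high the barrier of the step `COC[C:8]1=[C:1](Cl)[C@@H:9]2CC[C@H:2]1[C:7]2=[O:6]>>COC[C:8]1=[CH:2]CC[CH:9]=[C:1]1Cl.[C-:7]#[O+:6]` is, and which choices that number depends on.

The chlorine sits on C1 and the methoxymethyl group on C8, the two ends of the drawn double bond. C9 stands next to C1 and C2 next to C8, and each of these two bears one hydrogen. The carbonyl carbon C7 bridges C2 and C9. Two bonds break, C9-C7 and C2-C7. C9-C1 and C8-C2 rise to double bonds, and C1-C8 drops to a single bond. C7-O6 rises to the triple bond of carbon monoxide. The organic product is a six-membered ring with two double bonds. As drawn, from left to right, this step is a cheletropic loss of carbon monoxide from a cyclic ketone to a diene.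

From the structures one would expect an easy step. The forecaster expected the two bridge bonds to stretch together and the transition state to come early. It reasoned that the bridge was already primed to leave. The forecaster thought that incipient conjugation in the new ring would assist the passage. The forecaster judged the chlorine and the ether arm to be spectators. The forecaster expected a clearly downhill step as well. It reasoned that relief of the bicyclic ring, a conjugated diene and the strong triple bond of carbon monoxide would all pay in that direction.

What number, then, is the barrier? Unless something else is named, an energy here is an electronic energy at ωB97M-V/def2-TZVP on geometries from B3LYP-D3(BJ)/def2-SVP in the gas phase, and a barrier is counted from the reactant at its lowest located minimum. The calculation finds a barrier of 38.2 kcal/mol in electronic energy above the reactant at its lowest located minimum at ωB97M-V/def2-TZVP//B3LYP-D3(BJ)/def2-SVP in the gas phase. The blind forecast of 16.0 kcal/mol for the barrier in electronic energy above the reactant at its lowest located minimum at ωB97M-V/def2-TZVP//B3LYP-D3(BJ)/def2-SVP in the gas phase came out 22.2 kcal/mol too low.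

Zero-point energy is the vibrational energy that a molecule keeps even in its lowest state. With that term included, the step has a barrier of 35.5 kcal/mol in electronic energy with zero-point energy above the reactant at its lowest located minimum at ωB97M-V/def2-TZVP//B3LYP-D3(BJ)/def2-SVP in the gas phase. The next kind of energy brings a barrier of 35.9 kcal/mol in enthalpy above the reactant at its lowest located minimum at ωB97M-V/def2-TZVP//B3LYP-D3(BJ)/def2-SVP in the gas phase. Thermal and entropic terms then give a barrier of 35.0 kcal/mol in free energy (harmonic, 1 atm) above the reactant at its lowest located minimum at ωB97M-V/def2-TZVP//B3LYP-D3(BJ)/def2-SVP in the gas phase. A different treatment of the soft vibrations yields a barrier of 35.1 kcal/mol in free energy (low modes after Grimme, 1 atm) above the reactant at its lowest located minimum at ωB97M-V/def2-TZVP//B3LYP-D3(BJ)/def2-SVP in the gas phase. The other standard state comes next, with a barrier of 35.0 kcal/mol in free energy (harmonic, 1 M) above the reactant at its lowest located minimum at ωB97M-V/def2-TZVP//B3LYP-D3(BJ)/def2-SVP in the gas phase. Both changes in one count give a barrier of 35.1 kcal/mol in free energy (low modes after Grimme, 1 M) above the reactant at its lowest located minimum at ωB97M-V/def2-TZVP//B3LYP-D3(BJ)/def2-SVP in the gas phase.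

The count can also start on the path itself, and there the step has a barrier of 38.2 kcal/mol in electronic energy above the minimum at the reactant end of the path at ωB97M-V/def2-TZVP//B3LYP-D3(BJ)/def2-SVP in the gas phase.

Where does the step lead? The path ends with a reaction energy of 6.9 kcal/mol in electronic energy between the minima at the two ends of the path at ωB97M-V/def2-TZVP//B3LYP-D3(BJ)/def2-SVP in the gas phase. The geometry method yields a reaction energy of 8.5 kcal/mol in electronic energy between the minima at the two ends of the path at B3LYP-D3(BJ)/def2-SVP in the gas phase. The products show a reaction energy of 8.7 kcal/mol in electronic energy between the separate, relaxed molecules of the two sides at ωB97M-V/def2-TZVP//B3LYP-D3(BJ)/def2-SVP in the gas phase. The blind forecast of -25.0 kcal/mol for the reaction energy in electronic energy between the separate, relaxed molecules of the two sides at ωB97M-V/def2-TZVP//B3LYP-D3(BJ)/def2-SVP in the gas phase came out 33.7 kcal/mol too low.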